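Study notes, the imidate shift. In the reactant `C/[CH:7]=[CH:2]\[CH2:3][O:8][C:9](=[NH:4])C(F)(F)F`, C9 carries the trifluoromethyl group and is bonded to both O8 and N4. N4 bears one hydrogen. C3 is a methylene end bonded to O8, C2 is the alkene carbon next to it, and C7 carries the methyl group. The product is `[CH2:3]=[CH:2][C@H:7](C)[NH:4][C:9](=[O:8])C(F)(F)F`. N4-C7 forms and O8-C3 breaks. C9-O8 rises to a double bond and N4-C9 drops to a single bond. C3-C2 rises to a double bond and C2-C7 drops to a single bond. At the transition state the reacting atoms form a ring of six atoms, a chair.

From the structures one would expect a strong driving force, with a carbon-nitrogen double bond and a carbon-oxygen single bond traded for a carbon-oxygen double bond and a carbon-nitrogen single bond. The forecaster reasoned that the amide side should be much the more stable, since its carbonyl should gain from the adjacent nitrogen. The trifluoromethyl group on C9 should strengthen that preference. The forecaster thought the terminal alkene of the product would cost a little. The forecaster expected O8-C3 to be partly broken before much N4-C7 bonding had developed. The forecaster pictured a transition state with some charge separation. The forecaster reasoned that the trifluoromethyl group should stabilise the negative character on the imidate fragment.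

From here on, barriers are counted from the reactant at its lowest located minimum; unless something else is named they are given in electronic energy, in the gas phase, at ωB97M-V/def2-TZVP//B3LYP-D3(BJ)/def2-SVP. On the driving force, the step has a reaction energy in electronic energy between the separate, relaxed molecules of the two sides at ωB97M-V/def2-TZVP//B3LYP-D3(BJ)/def2-SVP in the gas phase that comes to -16.8 kcal/mol. The blind forecast of -20.0 kcal/mol for the reaction energy in electronic energy between the separate, relaxed molecules of the two sides at ωB97M-V/def2-TZVP//B3LYP-D3(BJ)/def2-SVP in the gas phase lies 3.2 kcal/mol under the calculated value.

Now the climb: the chair transition state comes with a barrier in electronic energy above the reactant at its lowest located minimum at ωB97M-V/def2-TZVP//B3LYP-D3(BJ)/def2-SVP in the gas phase that comes to 37.0 kcal/mol. The blind forecast of 28.0 kcal/mol for the barrier in electronic energy above the reactant at its lowest located minimum at ωB97M-V/def2-TZVP//B3LYP-D3(BJ)/def2-SVP in the gas phase lies 9.0 kcal/mol under the calculated value.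

Zero-point energy is the vibrational energy a molecule keeps even in its lowest vibrational state. Counting it, the step has a barrier in electronic energy with zero-point energy above the reactant at its lowest located minimum at ωB97M-V/def2-TZVP//B3LYP-D3(BJ)/def2-SVP in the gas phase that comes to 35.7 kcal/mol. Enthalpy is the next kind, with a barrier in enthalpy above the reactant at its lowest located minimum at ωB97M-V/def2-TZVP//B3LYP-D3(BJ)/def2-SVP in the gas phase that comes to 35.2 kcal/mol. Going from electronic energy to enthalpy at B3LYP-D3(BJ)/def2-SVP in the gas phase lowers the barrier, counted from the reactant at its lowest located minimum, by 1.8 kcal/mol. Then comes free energy, where the step has a barrier in free energy (harmonic, 1 atm) above the reactant at its lowest located minimum at ωB97M-V/def2-TZVP//B3LYP-D3(BJ)/def2-SVP in the gas phase that comes to 37.3 kcal/mol. Going from electronic energy to free energy (harmonic, 1 atm) at B3LYP-D3(BJ)/def2-SVP in the gas phase moves the barrier, counted from the reactant at its lowest located minimum, by 0.3 kcal/mol, which counts as about the same. The treatment of the low modes comes next, giving a barrier in free energy (low modes after Grimme, 1 atm) above the reactant at its lowest located minimum at ωB97M-V/def2-TZVP//B3LYP-D3(BJ)/def2-SVP in the gas phase that comes to 36.6 kcal/mol. For the standard state, the harmonic treatment has a barrier in free energy (harmonic, 1 M) above the reactant at its lowest located minimum at ωB97M-V/def2-TZVP//B3LYP-D3(BJ)/def2-SVP in the gas phase that comes to 37.3 kcal/mol, and the low-mode treatment has a barrier in free energy (low modes after Grimme, 1 M) above the reactant at its lowest located minimum at ωB97M-V/def2-TZVP//B3LYP-D3(BJ)/def2-SVP in the gas phase that comes to 36.6 kcal/mol.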